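`CC(C)(C)c1cc[n:7]cc1.[CH2:6]1[O:4][O:9]1`

Which bonds have to be made and broken among N7, O4, O9 and C6 in `CC(C)(C)c1cc[n:7]cc1.[CH2:6]1[O:4][O:9]1>>CC(C)(C)c1cc[n+:7]([O-:4])cc1.[CH2:6]=[O:9]`?

As drawn, from left to right, this step is an oxidation of a pyridine at nitrogen to its N-oxide by a dioxirane.

N7-O4 forms, and O4-O9 and O4-C6 break. O4 is the atom transferred from one molecule to the other, and O9 stays on C6.

What are the two molecules? The first reactant, `CC(C)(C)c1cc[n:7]cc1`, is a pyridine ring of six atoms with N7 as its one nitrogen and a tert-butyl group on the ring carbon opposite N7. The second, `[CH2:6]1[O:4][O:9]1`, is the dioxirane, a ring of three atoms, C6, O4 and O9, joined by single bonds.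

What sits at the reacting atoms? N7 has two ring carbons as neighbours, each bearing one hydrogen and no other group. C6 is a methylene carbon with two hydrogens. O4 and O9 carry nothing beyond their ring bonds.

What is new in the products? In `CC(C)(C)c1cc[n+:7]([O-:4])cc1`, N7 bears O4 and a positive formal charge, and O4 bears a negative formal charge. In formaldehyde, `[CH2:6]=[O:9]`, O9-C6 rises to a double bond.

On geometries from B3LYP-D3(BJ)/def2-SVP throughout: electronic energies in the gas phase, with barriers from the separated molecules. The barrier of this step: 9.0 kcal/mol at B3LYP-D3(BJ)/def2-SVP; 9.2 kcal/mol at B3LYP-D3(BJ)/def2-TZVP; the move, +0.2 kcal/mol. Computed alike, 33 steps of its class show a median move of +0.9 kcal/mol; eight of ten are found in the span from +0.2 kcal/mol to +2.2 kcal/mol: this step lies at the lower edge of that span. In size the class's median move, +0.9 kcal/mol, stays under the allowance, so the allowance matters more; the barrier at B3LYP-D3(BJ)/def2-TZVP of a next step computed alike is estimated by its barrier at B3LYP-D3(BJ)/def2-SVP with the class's median added, give or take 1.3 kcal/mol: eight of ten or more of the counted steps lay inside. If nothing is added, this step's barrier at B3LYP-D3(BJ)/def2-SVP is 0.2 kcal/mol off the one at B3LYP-D3(BJ)/def2-TZVP; once the median is added the distance is 0.7 kcal/mol (the sum: 9.9 kcal/mol): within the allowance; for this one step adding the median widens the miss. This step is not among the 33 steps counted.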